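The forecaster reasoned from `[n:7]1cc(COc2c(C=O)cc(OC)nc2)c(cc1)-c1c[nH]nc1.c1c(ccc(F)c1)[CH2:4][Br:5]>>c1(ccc(cc1)[CH2:4][n+:7]1ccc(c(COc2cnc(cc2C=O)OC)c1)-c1c[nH]nc1)F.[Br-:5]` that two neutral partners would become a cation and a bromide anion. As drawn, the step is a displacement of halide from an alkyl halide by a pyridine-type nitrogen. The forecaster expected N7 to use its lone pair on C4 from the side opposite bromine, with bromide leaving in one concerted act. The benzylic position should help, because the neighbouring ring would conjugate with that carbon at the transition state. Bromide should also be a good leaving group. The forecaster thought the para fluorine would have little net effect. The forecaster judged that the unsubstituted ring carbons flanking N7 would leave the approach open. The pyrazolyl group para to N7 could donate some electron density and could stabilize the developing positive charge. The forecaster argued that the pyrazole hydrogen on nitrogen might help the departing bromide if the geometry allowed. The large polarizable framework should absorb some charge. The forecaster assumed that the two partners would be tightly bound before reaction and that this binding would raise the barrier. The forecaster concluded that these effects would partly offset one another. At the transition state the carbon-bromine bond should be strongly stretched, because bromide would have to carry much of the negative charge. The forming N7-C4 bond should be fairly advanced and should remain long.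

Coordinates and energies rest on OrbMol v2 (a neural network potential). Numbers mean gas-phase electronic energy, measured from the complex of the two partners, if nothing else is said. The step comes with a barrier that comes to 32.5 kcal/mol. The blind forecast of 20.0 kcal/mol for the barrier ended up 12.5 kcal/mol too low. The path started from one initial conformer.

The geometry at C4 comes next, and the saddle point has N7-C4-Br5 at 165° at the saddle. GFN2-xTB provided the Wiberg bond orders and the charges. The two changing bonds carry an N7-C4 bond order of 0.38 at the saddle and a C4-Br5 bond order of 0.43. For the bond between the ring nitrogen and the benzylic carbon, the calculation shows N7-C4 at 1.48 Å at the end of the path and an N7-C4 distance of 1.92 Å at the saddle point. The guess of 2.05 Å for N7-C4 came out 0.13 Å too long. On the side of the leaving bromine, the optimised structures have C4-Br5 measuring 1.96 Å at the reactant end and a C4-Br5 distance of 2.60 Å at the saddle. The guess of 2.50 Å for C4-Br5 proved 0.10 Å too short. The potential aims to copy ωB97M-V/def2-TZVPD.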